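If we swap one group on an alkyne carbon that is about to bond to an azide, what happens at the saddle point?

Let us put the dimethoxyboryl member on the board: `CS(=O)(=O)[N:2]=[N+:7]=[N-:5].COB(OC)[C:1]#[CH:9]>>COB(OC)[c:1]1[n:2](S(C)(=O)=O)[n:7][n:5][cH:9]1`. The azide nitrogen N2 carries the sulfonyl group and bonds to C1, the alkyne carbon with the boryl group. The terminal nitrogen N5 bonds to C9, the alkyne carbon with the hydrogen, and N7 stands between N2 and N5. Two bonds form, N2-C1 and N5-C9. The product `COB(OC)c1cnnn1S(C)(=O)=O` carries a five-membered ring.

The methoxymethyl member starts from `[CH:9]#[C:1]COC` and ends at `COC[c:1]1[cH:9][n:5][n:7][n:2]1S(C)(=O)=O`. Both members share the azide `CS(=O)(=O)N=[N+]=[N-]`. The varied group sits on C1, an atom that gains a bond. In the dimethoxyboryl member boron stands directly on C1; in the methoxymethyl member a methylene carbon does.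

That leaves us three open questions. How high is each barrier? What happens to the charge on the two alkyne carbons? How evenly do the two new bonds develop?

The setting, unless another is named: electronic energy, ωB97M-V/def2-TZVP//B3LYP-D3(BJ)/def2-SVP, the gas phase, with a barrier measured from the separated molecules. Across the pair, from the dimethoxyboryl member to the methoxymethyl member the barrier in electronic energy above the separated molecules at ωB97M-V/def2-TZVP//B3LYP-D3(BJ)/def2-SVP in the gas phase goes up by 1.6 kcal/mol, from 15.6 kcal/mol to 17.2 kcal/mol.

Now we turn to the two transition states. By bond order is meant the Wiberg bond order in the IAO basis, by charge the IAO charge, at B3LYP-D3(BJ)/def2-SVP. The transition state is early in both members, and the two members are about the same in the mean share of their change in bond order that the two forming bonds have made, the charge on N2 and the charge on N5, all at the transition state.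

We begin with the carbon that carries the varied group, the partner of N2 in the new bond. The charge on C1 at the transition state of the methoxymethyl member, -0.01 e, is more positive than that at the transition state of the dimethoxyboryl member, -0.10 e. Then we cross the alkyne to C9, the carbon that meets N5, where the charge on C9 at the transition state of the dimethoxyboryl member, -0.18 e, is more positive than that at the transition state of the methoxymethyl member, -0.22 e.

How evenly are N2-C1 and N5-C9 developing in each member? The synchronicity at the transition state of the methoxymethyl member, 0.92, is larger than that at the transition state of the dimethoxyboryl member, 0.77, and N5-C9 and N2-C1 are about equally far along at the transition state of the methoxymethyl member.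

Where does each step end, once the ring is closed? The reaction energy in electronic energy between the separate, relaxed molecules of the two sides at ωB97M-V/def2-TZVP//B3LYP-D3(BJ)/def2-SVP in the gas phase for the methoxymethyl member, -66.8 kcal/mol, is lower than that for the dimethoxyboryl member, -63.7 kcal/mol.

One further pair of barriers goes on the board beside the first. The barrier in electronic energy above the separated molecules at B3LYP-D3(BJ)/def2-SVP in the gas phase for the dimethoxyboryl member, 6.7 kcal/mol, is lower than that for the methoxymethyl member, 8.4 kcal/mol.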